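`C1CO[B:4]([CH2:7][C:5]#[CH:8])O1.CC(C)(Br)[CH:6]=[O:9]`

Two bonds have to be made, C8-C6 and B4-O9, and one has to be broken, C7-B4, in the reaction as drawn: `C1CO[B:4]([CH2:7][C:5]#[CH:8])O1.CC(C)(Br)[CH:6]=[O:9]>>CC(C)(Br)[C@H:6]([CH:8]=[C:5]=[CH2:7])[O:9][B:4]1OCCO1`. As drawn, from left to right, this step is a propargylboration of an aldehyde, in which the far end of the triple bond takes the carbonyl carbon over a ring of six.

Start with the boron partner, `[CH:8]#[C:5][CH2:7][B:4]1OCCO1`. It has a ring of five as drawn: one boron, two oxygens and two carbons. The boron, B4, has its third bond to the methylene carbon C7. C7 is joined to C5, and C5 carries the triple bond out to the terminal carbon C8. The other partner, `CC(C)(Br)[CH:6]=[O:9]`, is an aldehyde: C6 carries the hydrogen and the double bond to O9, and the carbon next to it holds two methyl groups and a bromine. Now read the product, `[CH2:7]=[C:5]=[CH:8][C@H:6]([O:9][B:4]1OCCO1)C(C)(C)Br`. O9 is bonded to B4, C8 is bonded to C6, and C7 has no boron on it any more. O9-C6 drops to a single bond, C5-C7 rises to a double bond, and C8-C5 goes from triple to double. The two-carbon bridge, the ring oxygens and the carbon with the bromine and the two methyl groups stay as drawn on both sides. Count the reacting atoms round: B4, C7, C5, C8, C6, O9, six in all.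

To follow this step along its path, the numbers need a footing. Unless something else is named, an energy here is an electronic energy at B3LYP-D3(BJ)/def2-SVP in the gas phase and a barrier is counted from the complex of the two partners. By bond order is meant the Wiberg bond order in the IAO basis, by charge the IAO charge.

The atoms to watch are B4 and O9, then C8 and C6, then C7. The point at 24% of the stretch of the path in which the bonds change has an electronic energy at B3LYP-D3(BJ)/def2-SVP in the gas phase of 6.5 kcal/mol above the complex of the two partners, with 2.86 Å for C8-C6 (bond order 0.05), 1.82 Å for B4-O9 (0.40), 1.62 Å for C7-B4 (0.86).

Where does the transition state lie? The transition state comes at 57% of the stretch of the path in which the bonds change. In the calculation the climb to it comes out as a barrier of 10.6 kcal/mol at B3LYP-D3(BJ)/def2-SVP in the gas phase, in electronic energy, above the complex of the two partners. Beside that stands a barrier of 12.7 kcal/mol at ωB97M-V/def2-TZVP//B3LYP-D3(BJ)/def2-SVP in the gas phase, in electronic energy, above the complex of the two partners.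

How far have the three bonds come by then? At the transition state the three forming and breaking bonds stand, on average, at 39% of their change in bond order; under 40% counts as early and over 60% as late, so it is early; the per cent of the stretch measures something else, the place on the way. Which of the two new bonds has come further there? At the transition state, C8-C6 is less advanced than B4-O9. And how does B4-O9 stand against C7-B4 there? B4-O9 is further along than C7-B4 at the transition state.

And do the bonds change together or one after the other? Along the path B4-O9 changes before C7-B4. Along the path the bonds change in one stage. Where along the stretch does each bond reach the midpoint of its change? B4-O9 has made half of its change by 45% of the stretch of the path in which the bonds change; C8-C6 has made half of its change by 66% of that stretch; C7-B4 has made half of its change by 70% of that stretch.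

Then the bonds to look at are C7-B4, which breaks, and C8-C6, which forms. The point at 75% of the stretch of the path in which the bonds change has an electronic energy at B3LYP-D3(BJ)/def2-SVP in the gas phase of 0.4 kcal/mol above the complex of the two partners, with 1.81 Å for C8-C6 (bond order 0.72), 1.44 Å for B4-O9 (0.90), 1.92 Å for C7-B4 (0.39).

From the point at 75% of that stretch the energy has 38.0 kcal/mol yet to fall to the minimum at the product end of the path. Over the whole step the calculation gives a -37.6 kcal/mol reaction energy at B3LYP-D3(BJ)/def2-SVP in the gas phase, in electronic energy, between the minima at the two ends of the path.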